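I start with what sits on the reacting atoms. The diene `[CH2:5]=[CH:2][C:6](=[CH2:3])C1CC1` runs C5, C2, C6, C3, and C6 carries a cyclopropyl ring. The partner `O=C1[CH:7]=[CH:9]C(=O)O1` is a five-membered cyclic anhydride, and C7 and C9 each stand next to a carbonyl group. C5-C7 forms and C3-C9 forms. C2-C6 rises to a double bond. C5-C2, C6-C3 and C7-C9 each drop to a single bond. The product is `O=C1OC(=O)[C@@H]2CC(C3CC3)=CC[C@H]12`. The saddle point I look at is the exo one, with the reacting atoms in a ring of six.

How high is the climb? The forecaster reasoned that the two carbonyl groups pull electron density away from C7 and C9. It reasoned that the cyclopropyl group feeds density into the diene, and that this pairing should make the climb easier than with a plain diene. It expected the exo approach to cost something extra. The forecaster argued that trading two pi bonds for two sigma bonds should release much energy, and that the new ring should add no penalty.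

Now I need a convention: barriers are counted from the separated molecules; unless something else is named they are given in electronic energy, in the gas phase, at ωB97M-V/def2-TZVP//B3LYP-D3(BJ)/def2-SVP. For the climb I find a 13.5 kcal/mol barrier in electronic energy above the separated molecules at ωB97M-V/def2-TZVP//B3LYP-D3(BJ)/def2-SVP in the gas phase. Against that number, the blind forecast of 16.0 kcal/mol for the barrier in electronic energy above the separated molecules at ωB97M-V/def2-TZVP//B3LYP-D3(BJ)/def2-SVP in the gas phase lies 2.5 kcal/mol over the calculated value. On the energy of the whole step, the blind forecast of -43.0 kcal/mol for the reaction energy in electronic energy between the separate, relaxed molecules of the two sides at ωB97M-V/def2-TZVP//B3LYP-D3(BJ)/def2-SVP in the gas phase lies 6.8 kcal/mol over the calculated value.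

Next I walk through the kinds of energy. Going from electronic energy to electronic energy with zero-point energy at B3LYP-D3(BJ)/def2-SVP in the gas phase raises the barrier, counted from the separated molecules, by 1.5 kcal/mol. The enthalpy of activation is the difference in enthalpy between the saddle point and the starting molecules, thermal terms included. Going from electronic energy to enthalpy at B3LYP-D3(BJ)/def2-SVP in the gas phase moves the barrier, counted from the separated molecules, by 0.9 kcal/mol, which counts as about the same. Then the free energy: going from electronic energy to free energy (harmonic, 1 atm) at B3LYP-D3(BJ)/def2-SVP in the gas phase raises the barrier, counted from the separated molecules, by 14.1 kcal/mol. With the other handling of the low modes I get a 28.3 kcal/mol barrier in free energy (low modes after Grimme, 1 atm) above the separated molecules at ωB97M-V/def2-TZVP//B3LYP-D3(BJ)/def2-SVP in the gas phase. Changing the standard state leaves a 25.7 kcal/mol barrier in free energy (harmonic, 1 M) above the separated molecules at ωB97M-V/def2-TZVP//B3LYP-D3(BJ)/def2-SVP in the gas phase.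

The level comes next. With the saddle point and the minima on both sides kept as optimised at B3LYP-D3(BJ)/def2-SVP, the barrier in electronic energy above the separated molecules in the gas phase comes to 6.4 kcal/mol at B3LYP-D3(BJ)/def2-SVP, 9.6 kcal/mol at B3LYP-D3(BJ)/def2-TZVP, 12.5 kcal/mol at M06-2X/def2-TZVP and 13.5 kcal/mol at ωB97M-V/def2-TZVP. Step by step, in electronic energy in the gas phase, the change from B3LYP-D3(BJ)/def2-SVP to B3LYP-D3(BJ)/def2-TZVP//B3LYP-D3(BJ)/def2-SVP raises the barrier, counted from the separated molecules, by 3.2 kcal/mol. Likewise, in electronic energy in the gas phase, the change from B3LYP-D3(BJ)/def2-SVP to M06-2X/def2-TZVP//B3LYP-D3(BJ)/def2-SVP raises the barrier, counted from the separated molecules, by 6.1 kcal/mol.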